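On the drawing `CC(C)/[CH:7]=[S+:4]/[O-:8].Fc1cccc([CH:9]=[CH2:1])c1>>CC(C)[C@H:7]1[S:4][O:8][C@H:9](c2cccc(F)c2)[CH2:1]1` the two bonds to be made are C7-C1 and O8-C9. As drawn, from left to right, this step is a 1,3-dipolar cycloaddition of a sulfine (a thiocarbonyl oxide) to an alkene.

Start with the left-hand partner, the sulfine `CC(C)/[CH:7]=[S+:4]/[O-:8]`. Its working part is a row of three atoms: C7, S4 and O8. S4 carries the formal positive charge and is bonded to C7 and O8 and to nothing else. O8 carries the formal negative charge and is bonded to S4 alone. C7 carries one hydrogen and an isopropyl group, whose branching carbon is bonded directly to C7.

The other partner is the alkene `[CH2:1]=[CH:9]c1cccc(F)c1`, a styrene, and C1 and C9 are its two alkene carbons. C1 is a plain methylene end with two hydrogens and no other group. C9 carries one hydrogen and a benzene ring, bonded straight to C9. The fluorine stands on that ring at the meta position relative to the alkene.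

Now the bookkeeping. C7 of the sulfine bonds to the methylene end, so C7-C1 forms. O8 bonds to the ring-bearing alkene carbon, so O8-C9 forms. C7-S4 drops to a single bond, and C1-C9 drops to a single bond. S4 and O8 are joined by a single line on both sides of the arrow, and no drawn bond breaks. The formal charges are gone on the right-hand side.

The product is `CC(C)[C@@H:7]1[CH2:1][C@@H:9](c2cccc(F)c2)[O:8][S:4]1`, with a saturated ring of five atoms, which runs S4, O8, C9, C1, C7 and back to S4. Sulfur and oxygen are bonded to each other in that ring. C1 remains a methylene, now between C7 and C9. The isopropyl group stays on C7, which is bonded to S4, and the fluorinated benzene ring stays on C9, which is bonded to O8. C7 and C9 are both stereocentres in the product, each drawn with a defined configuration.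

At the transition state the reacting atoms form a ring of five atoms, and this is the exo transition state. How far along the path have C7-C1 and O8-C9 come at that saddle point?

Counted from the complex of the two partners, the energies are electronic, at B3LYP-D3(BJ)/def2-SVP in the gas phase; how far a bond has come is measured by the share made of its change in Wiberg bond order from end to end of the path. The barrier comes to 15.8 kcal/mol, the reaction energy to -33.4 kcal/mol. The saddle point has C7-C1 at 2.08 Å (bond order 0.46) and O8-C9 at 2.40 Å (bond order 0.23). On the mean the two forming bonds have come 35% of their way at the saddle point; the 299 steps of its class computed alike show a median of 37%, eight of ten between 33% and 39%: this step lies inside that span. Cut in two at their median reaction energy, -30.6 kcal/mol, these steps part so: the more downhill half has its saddle points at a median of 36%, the other half at 38%: in this class the bonds have come less far at the saddle points of the more downhill steps; this step is of the more downhill half. Beside two other classes computed alike, from the most downhill on, each with its median reaction energy and the median of how far the bonds have come at its saddle points: 233 steps of the kind a 1,3-dipolar cycloaddition of a diazo compound to an alkyne: -44.0 kcal/mol, 27%; this step's own class, 299 steps: -30.6 kcal/mol, 37%; 158 steps of the kind a loss of carbon monoxide from a furan-2,3-dione to an alpha-oxoketene: +18.8 kcal/mol, 69%. Within 4 points of the median of this step's class: there lie eight of ten or more of its steps, and so much a next step of the class has to allow for; less far the more downhill that next step is. A basis as small as def2-SVP describes oxidised sulfur poorly. On the same geometries the more reliable ωB97M-V/def2-TZVP gives this step a barrier of 24.1 kcal/mol and a reaction energy of -27.9 kcal/mol. At ωB97M-V/def2-TZVP the median reaction energy for this step's class would be about -27 kcal/mol in place of -30.6 kcal/mol.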